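In `C[CH:9](C)[CH2:5][S@:2](C)=[O:6]>>C[C:9](C)=[CH2:5].C[S:2][OH:6]`, one bond has to be made, H9-O6, and two have to be broken, H9-C9 and C5-S2. The step drawn here, read from left to right, is a sulfoxide syn elimination. The left side holds a single molecule, isobutyl methyl sulfoxide, in which S2 is a stereocentre and carries a methyl group, the oxygen O6 and the methylene carbon C5. O6 is drawn with a double bond to S2 on this side and with a single bond on the other. C5 bears two hydrogens and links S2 to C9. C9 bears two methyl groups and H9, its one hydrogen. The right side holds two separate molecules. One is isobutene, `[CH2:5]=[C:9](C)C`, in which C9-C5 rises to a double bond. The other is methanesulfenic acid, `C[S:2][OH:6]`, in which H9 has passed to O6 and S2, now with two neighbours, is no longer a stereocentre. Both levels are run on one set of geometries, from B3LYP-D3(BJ)/def2-SVP; electronic energies in the gas phase are used throughout; by reaction energy is meant the difference between the separate, relaxed molecules of the two sides. At B3LYP/def2-SVP this step's reaction energy is 2.8 kcal/mol; at B3LYP-D3(BJ)/def2-SVP it is 8.8 kcal/mol, a shift of +6.0 kcal/mol. Among the 87 steps counted for this class, the same change of level shifts the reaction energy by +7.5 kcal/mol in the median, by +6.2 kcal/mol to +11.4 kcal/mol in eight of ten; this step, not one of those counted, lies under that span. For a further step in this class, the class's rule gives its reaction energy at B3LYP-D3(BJ)/def2-SVP as the one at B3LYP/def2-SVP plus 7.5 kcal/mol, usually to within 3.9 kcal/mol (how far the span above reaches from its median); it is the shift's spread that the margin measures: how near either level comes to the true value is another matter. For this step the rule yields 2.8 kcal/mol plus 7.5 kcal/mol, that is 10.3 kcal/mol, against 8.8 kcal/mol at B3LYP-D3(BJ)/def2-SVP, 1.5 kcal/mol away, inside the margin; since the margin is the span's longer side, a step beyond the end nearer the median can still lie inside it.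

How often such an estimate holds was counted on some computed cases of the class; for further cases it may hold less often.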